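What barrier does the step `C[c:6]1[n:8][cH:4][n:7](O)[c:2]1N>>C[C@@:6]1(/[C:2](N)=[N:7]/O)[N:8]=[CH:4]1` have in two kinds of calculation, and what is to be allowed for on a next step of its class?

In the reactant, the five-membered imidazole ring carries a hydroxy group on N7, an amino group on C2, a methyl group on C6 and a hydrogen on C4, while N8 bears no substituent. C2 stands between N7 and C6, so the carbon with the amino group is bonded to the nitrogen with the hydroxy group and to the carbon with the methyl group. C4 stands between the two ring nitrogens, N7 and N8. The steps of its class are taken from two public data sets and computed anew: those in which the same pattern of bonds between the same elements forms, breaks and changes in order.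

The reactant and the product are isomers: the same atoms are present on both sides, and the methyl, amino and hydroxy groups stay on C6, C2 and N7. In this step N7-C4 breaks, which opens the imidazole ring between C4 and the nitrogen with the hydroxy group. C6-C4 forms, a new bond between the carbon with the methyl group and C4. C2-C6 drops to a single bond, and N7-C2 rises to a double bond.

New in the product is a three-membered azirine ring of C6, C4 and N8, in which C4-N8 is the double bond and C6-N8 a single bond. C4 still bears its hydrogen. C6 is now a stereocentre that bears the methyl group and an amidoxime group, attached through C2.

Barriers from the minimum at the reactant end of the path, in electronic energy, in the gas phase, on geometries optimised at B3LYP-D3(BJ)/def2-SVP. At M06-2X/def2-TZVP this step's barrier is 87.4 kcal/mol, at ωB97M-V/def2-TZVP 85.7 kcal/mol: a move by -1.7 kcal/mol. The 52 steps of its class computed alike show -1.0 kcal/mol in the median for that change, eight of ten between -1.5 kcal/mol and -0.6 kcal/mol: this step lies under the lower end of that span. The barrier at M06-2X/def2-TZVP with the class's median added came within 0.5 kcal/mol of the barrier at ωB97M-V/def2-TZVP in eight of ten or more of these steps: allow for as much on a next step of the class. For this step the sum is 86.4 kcal/mol and the barrier at ωB97M-V/def2-TZVP 85.7 kcal/mol: 0.7 kcal/mol apart, outside the allowance; without the median added the miss is 1.7 kcal/mol; this step is one of the 52 steps counted.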